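We begin at the board with what hangs where, and the step we have drawn is `Cc1ccc([C@@H:5]([CH2:9][CH:4]=[CH2:8])[CH:7]=[CH2:3])cc1>>Cc1ccc(/[CH:5]=[CH:7]\[CH2:3][CH2:8][CH:4]=[CH2:9])cc1`. C5 carries a hydrogen and an aromatic ring whose methyl group stands para to C5. C5 is also bonded to C7, a vinyl carbon whose terminal partner is C3, and to C9, a methylene carbon. C9 is joined to C4, and C4 is doubly bonded to the terminal carbon C8. Read along the chain, C3, C7, C5, C9, C4 and C8 make six carbons with a double bond at each end. Comparing the two sides, C8-C3 forms and C9-C5 breaks. C4-C9 rises to a double bond and C5-C7 rises to a double bond, while C8-C4 drops to a single bond and C7-C3 drops to a single bond.

The step drawn here, read from left to right, is a Cope rearrangement.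

The forecaster reasoned that C5 would gain radical character as C9-C5 stretched. It reasoned that the aromatic ring would delocalise that character, which would favour the breaking bond. From there one would expect C9-C5 cleavage to run ahead of C8-C3 formation. The forecaster thought that the boat arrangement would add to the barrier and that the aryl stabilisation would take some of that back. The forecaster argued that conjugation at C5-C7 would pull the transition state toward the reactant side, and that the boat geometry would keep it near the middle. The whole change should run in one stage through a single transition state.

Now we walk the path from the reactant end. For everything that comes next, energies are given in electronic energy at B3LYP-D3(BJ)/def2-SVP in the gas phase and a barrier is counted from the minimum at the reactant end of the path, unless something else is named. The transition state computed for this step is a boat. Charges are IAO charges and bond orders are Wiberg bond orders in the IAO basis.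

On the climb we put our finger on C8-C3 and C9-C5: once 24% of the stretch of the path in which the bonds change lies behind, the electronic energy at B3LYP-D3(BJ)/def2-SVP in the gas phase has come to 29.7 kcal/mol above the minimum at the reactant end of the path; C8-C3 measures 2.62 Å (bond order 0.08), C9-C5 measures 1.96 Å (0.71).

Where does the transition state lie? The blind forecast that the transition state would be central holds: early or late is judged here by the bond orders: on average the two forming and breaking bonds have come 48% of their way at the transition state (early under 40%, late over 60%), which makes it central; the place on the way, in per cent of the stretch, is a second measure. On that second measure, 51% of the stretch of the path in which the bonds change lies before the transition state.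

For the height of the pass, the calculation offers a barrier of 46.7 kcal/mol above the minimum at the reactant end of the path, in electronic energy at ωB97M-V/def2-TZVP//B3LYP-D3(BJ)/def2-SVP in the gas phase. Beside it we set a barrier of 37.4 kcal/mol above the minimum at the reactant end of the path, in electronic energy at B3LYP-D3(BJ)/def2-SVP in the gas phase. The blind forecast of 39.0 kcal/mol for the barrier in electronic energy above the minimum at the reactant end of the path at B3LYP-D3(BJ)/def2-SVP in the gas phase was 1.6 kcal/mol too high, which counts as a hit.

Do C9-C5 and C8-C3 change together or one after the other? The blind forecast that C9-C5 would change before C8-C3 along the path holds: along the path C8-C3 lags behind C9-C5. Bond by bond, C9-C5 is half changed at 41% of the stretch of the path in which the bonds change, and C8-C3 is half changed at 63% of that stretch.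

In how many stages does the path run? The blind forecast that the path would run in one stage holds: the path runs in one stage.

On the descent we return to C8-C3 and C9-C5: once 74% of the stretch of the path in which the bonds change lies behind, the electronic energy at B3LYP-D3(BJ)/def2-SVP in the gas phase has come to 30.8 kcal/mol above the minimum at the reactant end of the path; C8-C3 measures 2.05 Å (bond order 0.66), C9-C5 measures 2.54 Å (0.11).

From the point at 74% of that stretch the energy has 34.7 kcal/mol yet to fall to the minimum at the product end of the path. Overall the step comes to a reaction energy of -3.9 kcal/mol between the minima at the two ends of the path, in electronic energy at B3LYP-D3(BJ)/def2-SVP in the gas phase.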